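Two structures and one arrow: `C[C:4](=O)[C:2](C)(C)[N:6]=[CH2:1]>>C[C:4](=O)[CH2:1][N:6]=[C:2](C)C`. The forecaster reasoned that this was a shift of an acyl group across a frame of carbon, nitrogen and carbon.

The drawing itself says what has to happen. The acetyl carbon C4 sits on the quaternary carbon C2 on the left and on the former methylene carbon C1 on the right. So C2-C4 breaks and C4-C1 forms, while C1-N6 drops to a single bond and C2-N6 rises to a double bond. No bond to hydrogen changes, and the two methyl groups stay on C2.

The forecaster pictured a ring of four atoms, with C4 bridging C2 and C1 and with N6 closing the ring. It reasoned that C4 would stand roughly equidistant from the two carbons. The forecaster expected both partial bonds to be long. It guessed that the breaking bond would be slightly shorter than the forming bond.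

The forecaster argued that a thermal shift of a carbon group should be hard because the migrating carbon could not keep good overlap with both ends at once. The forecaster thought that an acyl group should migrate more easily than an alkyl group. It reasoned that the electrophilic carbonyl carbon could take up density from the nitrogen lone pair. That help should lower the cost of the bridged arrangement. The forecaster judged that the two methyl groups on C2 should help as well. The forecaster assumed that they would stabilise the positive character developing at C2 as it turned into a ketimine carbon. The forecaster inferred one figure for the barrier from these points. The forecaster concluded that the transition state should be central. It argued that the geometry of a four-membered ring should force nearly symmetric partial bonding.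

Now to the calculation. The optimised saddle point carries a single imaginary frequency of 897i cm-1, and the path has a single stage. For the energies, unless something else is named, an energy here is an electronic energy at ωB97M-V/def2-TZVP on geometries from B3LYP-D3(BJ)/def2-SVP in the gas phase, and a barrier is counted from the minimum at the reactant end of the path. The balance of the whole step comes out as a reaction energy of -6.1 kcal/mol in electronic energy between the minima at the two ends of the path at ωB97M-V/def2-TZVP//B3LYP-D3(BJ)/def2-SVP in the gas phase. Next comes the height of the climb. With the saddle point and the minima on both sides kept as optimised at B3LYP-D3(BJ)/def2-SVP, the barrier in electronic energy above the minimum at the reactant end of the path in the gas phase comes to 62.9 kcal/mol at B3LYP-D3(BJ)/def2-SVP, 67.1 kcal/mol at M06-2X/def2-TZVP and 69.2 kcal/mol at ωB97M-V/def2-TZVP. The blind forecast of 32.0 kcal/mol for the barrier in electronic energy above the minimum at the reactant end of the path at ωB97M-V/def2-TZVP//B3LYP-D3(BJ)/def2-SVP in the gas phase lies 37.2 kcal/mol under the calculated value.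

What about the bond that has to break? In the reactant the computed structure has C2-C4 at 1.55 Å at the reactant end of the path. The saddle point shows C2-C4 at 2.14 Å at the transition state. The forecast of 2.05 Å for C2-C4 is 0.09 Å shorter than the calculated value and counts as a hit.

The bond that has to form comes next. In the product the optimised structure has C4-C1 at 1.53 Å at the product end of the path, and the saddle point has C4-C1 at 2.15 Å at the transition state. The forecast of 2.15 Å for C4-C1 is exactly the calculated value and counts as a hit. Set side by side, C4-C1 at the transition state, 2.15 Å, and C2-C4, 2.14 Å, are about the same.

Lengths give only part of the look of the saddle point. By bond order is meant the Wiberg bond order in the IAO basis, by charge the IAO charge, at B3LYP-D3(BJ)/def2-SVP. The two bonds to C4 show a C4-C1 bond order of 0.35 at the transition state and a C2-C4 bond order of 0.33. The two carbon-nitrogen bonds show a C2-N6 bond order of 1.31 and a C1-N6 bond order of 1.36. Counted as progress, C4-C1 stands at 36% of its change in bond order, and C2-C4 stands at 66% of its change in bond order. C2-C4 is further along than C4-C1 at the transition state. Turning to the motion itself, C4-C1 makes up 52% of the stretching of the two forming and breaking bonds in the imaginary mode, and C2-C4 makes up 48% of the stretching of the two forming and breaking bonds in the imaginary mode. For the pair, the two forming and breaking bonds have made 51% of their change in bond order on average at the transition state. The blind forecast that the transition state would be central holds: the transition state is central.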